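`C[CH:9]=[N+:6]=[N-:4].CO[C:8]#[CH:7]>>CO[C:8]1=[CH:7][N:4]=[N:6][C@@H:9]1C`

`CC(=O)[CH:9]=[N+:6]=[N-:4].CO[C:8]#[CH:7]>>CO[C:8]1=[CH:7][N:4]=[N:6][C@@H:9]1C(C)=O`

The two reactions drawn here belong to one class: read from left to right, each is a 1,3-dipolar cycloaddition of a diazo compound to an alkyne.

Same in both the methyl member and the acetyl member: the alkyne partner, with a methoxy group on C8 of a carbon-carbon triple bond and C7 as the terminal carbon carrying its hydrogen. Also the same is the diazo unit, the chain C9, N6, N4, with a formal plus on N6 and a formal minus on N4. C9 carries one hydrogen in each diazo compound. Two bonds form, C9-C8 and N4-C7, and they close the chain of three atoms onto the two alkyne carbons. No bond breaks outright. C9-N6 drops to a single bond, and C8-C7 goes from triple to double as drawn. The one group that is changed sits on C9, an atom that gains a bond: a methyl group in the methyl member, an acetyl group in the acetyl member, joined to C9 through its carbonyl carbon. That carbonyl takes no part in the bonds that change as drawn. Each product is a neutral five-membered ring of C9, C8, C7, N4 and N6, with double bonds between C8 and C7 and between N4 and N6. The methoxy group stays on C8, and C9 is a ring carbon with its hydrogen and the changed group.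

Both members' barriers are counted from the separated molecules; a gap is called only where it is larger than 1.0 kcal/mol; electronic energy and the gas phase apply to every barrier here; the geometries come from B3LYP-D3(BJ)/def2-SVP for both levels.

The methyl member's barrier stands at 9.3 kcal/mol and the acetyl member's at 14.9 kcal/mol at B3LYP-D3(BJ)/def2-SVP; between the two lies a gap of 5.6 kcal/mol, the methyl member being the lower.

The methyl member comes to a barrier of 11.5 kcal/mol at B3LYP-D3(BJ)/def2-TZVP, the acetyl member to one of 18.3 kcal/mol; the gap is 6.8 kcal/mol, and the lower barrier is the methyl member's.

With the change of level the methyl member's barrier moves by +2.2 kcal/mol and the acetyl member's by +3.4 kcal/mol; the gap, the acetyl member's barrier less the methyl member's, goes from +5.6 kcal/mol to +6.8 kcal/mol: a move of 1.2 kcal/mol.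

Across 560 counted pairs of 484 reactions in this class, 2.5 kcal/mol is the median size of a barrier's move and 0.4 kcal/mol that of a gap's; eight of ten gaps move by 1.0 kcal/mol or less; taken over the 403 pairs whose gap is called at B3LYP-D3(BJ)/def2-SVP: the same order at B3LYP-D3(BJ)/def2-TZVP in 353, the other order in 1, too close to call in 49; the class's count takes in this pair too.

If a further pair of this class is in question, what the gap is at B3LYP-D3(BJ)/def2-SVP serves as the estimate at B3LYP-D3(BJ)/def2-TZVP, and eight of ten stay within 1.0 kcal/mol of that; a barrier by itself moves by 2.5 kcal/mol in the median, at least twice as far as a gap (0.4 kcal/mol); how true either level is lies outside these numbers.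

The gap of this pair moves by 1.2 kcal/mol, which lies beyond the 1.0 kcal/mol that covers eight cases of ten; the pair's order holds: the methyl member has the lower barrier at B3LYP-D3(BJ)/def2-SVP and at B3LYP-D3(BJ)/def2-TZVP.

How often such an estimate holds was counted on some computed cases of the class; for further cases it may hold less often.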